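Look at the groups on the reacting atoms in `CC(C)/[CH:1]=[S+:7]/[O-:3].FC(F)(F)[CH:2]=[CH2:5]>>CC(C)[C@H:1]1[S:7][O:3][CH2:5][C@H:2]1C(F)(F)F`: an isopropyl group sits on C1, and a trifluoromethyl group sits on C2. The step drawn here, read from left to right, is a 1,3-dipolar cycloaddition of a sulfine (a thiocarbonyl oxide) to an alkene. This sulfine has two forms, and this step starts from the one with the larger group on carbon across from the oxygen; its barrier and reaction energy count from that form alone.

What does the sulfine look like? It has a chain of three atoms, C1, S7 and O3, with C1 doubly bonded to S7, a formal positive charge on S7 and a formal negative charge on O3. C1 also carries one hydrogen. And the alkene? C2 is doubly bonded to C5, C2 carries one hydrogen beside its trifluoromethyl group, and C5 is a methylene end. Which bonds must form? Two: C1-C2 joins the carbon bearing the isopropyl group to the carbon bearing the trifluoromethyl group, and O3-C5 joins the oxygen to the methylene end. What happens to the double bonds? C1-S7 drops to a single bond, and C2-C5 drops to a single bond. What comes out? You get a neutral five-membered ring in which S7 and O3 stand side by side and C1 and C2 are drawn as stereocentres.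

Barriers are heights above the separated molecules; a solvent model enters by single points alone, on the geometries optimised in the gas phase; the barriers told here are electronic energies, all at B3LYP-D3(BJ)/def2-SVP. The barrier of this step is 6.5 kcal/mol in the gas phase, 9.3 kcal/mol in a conductor-like polarizable continuum model of acetonitrile, a shift of +2.8 kcal/mol with the change of medium. Taking the 492 counted steps of the class together, the shifts centre on a median of +2.5 kcal/mol, with eight of ten inside +1.2 kcal/mol to +3.6 kcal/mol; this step belongs to those counted and lies within that span. Should a further step of the class come up, the estimate of the barrier in the conductor-like model of acetonitrile is the value in the gas phase plus 2.5 kcal/mol; the margin that goes with the estimate is 1.3 kcal/mol (so far does the span reach from its median); that margin is on the change of medium alone; the margin of this class is larger than half of its median shift (1.3 kcal/mol against 2.5 kcal/mol): in eight of ten counted steps the barrier shifts the same way, by +1.2 kcal/mol at one end and +3.6 kcal/mol at the other. This step's barrier by the rule is 6.5 kcal/mol plus 2.5 kcal/mol, which is 9.0 kcal/mol, beside 9.3 kcal/mol computed in the conductor-like model of acetonitrile, a distance of 0.3 kcal/mol, inside the margin; had nothing been added, 2.8 kcal/mol would lie between the two. Oxidised sulfur needs a larger basis than def2-SVP. With the geometries unchanged, a better level, ωB97M-V/def2-TZVP, gives this step a gas-phase barrier of 19.0 kcal/mol.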